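I start with the drawing. The ring is `c1ccc([C:9]2=[CH:8]C[CH:5]=[CH:2]2)cc1`. It has five carbons, and a phenyl group sits on C9. C9 is bonded to C8 and to C2. The two ends of the diene are C8 and C5, and the ring methylene joins them. So C8 stands right beside the phenyl carbon, while C5 is bonded to C2. The partner is `N#C[C:6]#[CH:1]`. Its triple bond runs between C6 and C1. C6 carries the cyano group and C1 carries a hydrogen.

These two can meet in two ways. I write the para path: `c1ccc([C:9]2=[CH:8]C[CH:5]=[CH:2]2)cc1.N#C[C:6]#[CH:1]>>N#C[C:6]1=[CH:1][C@H:8]2C[C@@H:5]1[CH:2]=[C:9]2c1ccccc1`. Here C5-C6 forms and C8-C1 forms. I write the meta path: `c1ccc([C:9]2=[CH:8]C[CH:5]=[CH:2]2)cc1.N#C[C:6]#[CH:1]>>N#C[C:6]1=[CH:1][C@@H:5]2C[C@H:8]1[C:9](c1ccccc1)=[CH:2]2`. Here C5-C1 forms and C8-C6 forms. Two bonds form on each path, and the reacting atoms form a ring of six atoms at each transition state. On both paths C2-C9 rises to a double bond, while C5-C2 and C9-C8 drop to single bonds. C6-C1 is drawn triple on one side and double on the other. The cyano group stays on C6 and the phenyl group stays on C9. So the para product has C6 bonded to C5, and the meta product has C6 bonded to C8.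

What would the structures lead one to expect? The forecaster reasoned that the phenyl group would act as a mild donor and push the largest occupied-orbital coefficient onto C8. It reasoned that the cyano group would leave C1 with the largest coefficient of the accepting orbital. The forecaster judged that C8 meeting C1 would be the best orbital match. On the meta path C6 would have to approach C8 right beside the phenyl group. The forecaster expected that the para path would have the lower barrier. It also guessed a size for the gap.

Unless something else is named, barriers are counted from the separated molecules and given in electronic energy, in the gas phase, at ωB97M-V/def2-TZVP//B3LYP-D3(BJ)/def2-SVP. The blind forecast that the para path would have the lower barrier does not hold: the barrier in electronic energy above the separated molecules at ωB97M-V/def2-TZVP//B3LYP-D3(BJ)/def2-SVP in the gas phase on the meta path, 14.3 kcal/mol, is lower than that on the para path, 15.5 kcal/mol. On the size of the gap, the blind forecast of 1.5 kcal/mol for the gap by which the para path would lie below the other, both barriers taken in electronic energy above the separated molecules at ωB97M-V/def2-TZVP//B3LYP-D3(BJ)/def2-SVP in the gas phase, came out 2.7 kcal/mol too large.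

I state the verdict now. In the calculation, the meta path is favoured over the para path, of the paths computed, and the barrier in electronic energy above the separated molecules at ωB97M-V/def2-TZVP//B3LYP-D3(BJ)/def2-SVP in the gas phase of the meta path lies 1.2 kcal/mol below that of the para path. A minority of the levels tried name this same path.

Next I look inside each transition state. Bond orders are Wiberg bond orders in the IAO basis, at B3LYP-D3(BJ)/def2-SVP. I take the para path now. C8-C1 has made 45% of its change in bond order at the para transition state, and C5-C6 has made 14% of its change in bond order. That gives me the sequence on this path: at the para transition state, C8-C1 is further along than C5-C6. I ask the same question of the meta path. C5-C1 has made 38% of its change in bond order at the meta transition state, and C8-C6 has made 24% of its change in bond order.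

Now I set the two saddle points side by side. Where do they stand on their paths? The transition state is early in both paths. How far have the forming bonds come overall? The mean share of their change in bond order that the two forming bonds have made at the para transition state, 29%, and that at the meta transition state, 31%, are about the same. How evenly do the two bonds share the change? The synchronicity at the para transition state, 0.47, is smaller than that at the meta transition state, 0.77.

I check the two product sides as well. The reaction energy in electronic energy between the separate, relaxed molecules of the two sides at ωB97M-V/def2-TZVP//B3LYP-D3(BJ)/def2-SVP in the gas phase on the para path, -41.7 kcal/mol, and that on the meta path, -42.1 kcal/mol, are about the same.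

One more level remains to look at, the one that gave the geometries. The barrier in electronic energy above the separated molecules at B3LYP-D3(BJ)/def2-SVP in the gas phase on the meta path, 8.9 kcal/mol, is higher than that on the para path, 7.7 kcal/mol.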